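`C[C@:1]12[C@@H](C(N)=O)C[C@H:6]([CH:8]=[N:2]1)[N:9]=[N:4]2>>C[C:1]1=[N:2][CH:8]=[CH:6]C[C@@H]1C(N)=O.[N:9]#[N:4]`

`C[C@H]1C[C@@H:6]2[CH:8]=[N:2][C@@:1]1(C)[N:4]=[N:9]2>>C[C@H]1C[CH:6]=[CH:8][N:2]=[C:1]1C.[N:9]#[N:4]`

The pair shown is made of two reactions of a single class: each time, from left to right as drawn, a retro-Diels-Alder loss of dinitrogen from the bridged adduct of an azine and an alkene or allene.

One change separates the two structures: the ring carbon bonded to C1 bears a carbamoyl group in the carbamoyl member and a methyl group in the methyl member. The labels name the same atoms in both members.

Left-hand side: one bridged bicyclic molecule with bridgeheads C1 and C6. Three two-atom bridges join them: N2 and C8, N4 and N9, and the substituted ring carbon with a methylene.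

Right-hand side: two molecules, a six-membered ring and dinitrogen. The ring runs C1, N2, C8, C6, the methylene, the substituted carbon. Dinitrogen is N4 and N9.

Gone on the right: C1-N4 breaks and N9-C6 breaks, so N4 and N9 stand apart from the ring. C1-N2 rises to a double bond. C6-C8 rises to a double bond. C8-N2 drops to a single bond. N4-N9 rises to a triple bond.

The changed group sits on no atom of these bonds. On each side its carbon is next to C1, and the methylene stands between that carbon and C6.

The same structures, those optimised in the gas phase, are used in both media; right-hand side less left-hand side, taken between the separate, relaxed molecules of the two sides: that is either member's reaction energy; which member has the lower, that is the more negative, reaction energy is said only for differences above 1.0 kcal/mol; the level B3LYP-D3(BJ)/def2-SVP and electronic energy are common to the four reaction energies.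

In the gas phase the carbamoyl member shows a reaction energy of -31.9 kcal/mol, the methyl member one of -31.6 kcal/mol; the two differ by 0.3 kcal/mol: too close to call.

Taken in a conductor-like polarizable continuum model of acetonitrile, the reaction energy is -30.4 kcal/mol in the carbamoyl member's case and -29.2 kcal/mol in the methyl member's; the difference comes to 1.2 kcal/mol, and the lower value belongs to the carbamoyl member.

The methyl member's reaction energy less the carbamoyl member's equals the energy of an exchange on paper, in which the methyl member's reaction runs forwards and the carbamoyl member's backwards.

Between the gas phase and the conductor-like model of acetonitrile the shifts in reaction energy are +1.5 kcal/mol for the carbamoyl member, +2.4 kcal/mol for the methyl member; the difference between the two changes by 0.9 kcal/mol, from +0.3 kcal/mol to +1.2 kcal/mol.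

Within the class (416 counted pairs from 385 reactions), a pair's difference changes by a median of 0.3 kcal/mol, against 2.4 kcal/mol for a reaction energy alone, both as sizes; in eight pairs out of ten the change is 0.7 kcal/mol or less; for the 191 pairs that can be ranked in the gas phase, the ranking in the conductor-like model of acetonitrile is the same in 157, reversed in none and too close to call in 34; the pairs counted for the class include this pair.

In the case of one more pair from this class, the difference in the gas phase serves as the estimate in the conductor-like model of acetonitrile, to within 0.7 kcal/mol eight times out of ten; of the 191 ranked pairs the ranking survives in 157; for a single reaction energy the median shift is 2.4 kcal/mol: at least twice a difference's 0.3 kcal/mol; whether the continuum model is right in itself, these counts do not say.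

This pair's own difference changes by 0.9 kcal/mol between the two settings, outside the rule's 0.7 kcal/mol; no ranking can be given in the gas phase; in the conductor-like model of acetonitrile the carbamoyl member is the lower.

How often such an estimate holds was counted on some computed cases of the class; for further cases it may hold less often.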